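What happens to the bonds and the energy as the four-membered ring of this trifluoromethyl azetine opens to a chain, and how high is the barrier on the way?

The answer starts from the structures at the reactant end of the path, and the reaction as drawn reads `FC(F)(F)[C:9]1=[N:3][C@@H:4](c2ccccc2Cl)[CH2:7]1>>FC(F)(F)[C:9](/[N:3]=[CH:4]\c1ccccc1Cl)=[CH2:7]`. The reactant holds a four-membered ring with one nitrogen and three carbons. Going round it, C9 is double-bonded to N3, N3 is single-bonded to C4, C4 is bonded to the methylene carbon C7, and C7 is bonded back to C9. C9 carries the trifluoromethyl group, and C4 carries a hydrogen and the chlorophenyl group, with its configuration drawn as a defined stereocentre. The product is an open chain of the same atoms, C7, C9, N3 and C4, in which C7 is a methylene end double-bonded to C9 and C4 is double-bonded to N3. The trifluoromethyl group stays on C9 and the chlorophenyl group stays on C4.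

As drawn, from left to right, this step is a four-electron ring opening of a 1-azetine.

One bond breaks, C7-C4. In the drawing, C7-C9 rises to a double bond, N3-C4 rises to a double bond and C9-N3 drops to a single bond. Three things stay open: how the energy and the length of C7-C4 go along the path, where the transition state lies, and how high it stands.

The level is B3LYP-D3(BJ)/def2-SVP in the gas phase and the energies are given in electronic energy, unless something else is named; a barrier is counted from the minimum at the reactant end of the path. By bond order is meant the Wiberg bond order in the IAO basis.

Take C7-C4 on the climb: how long is it, and how high does the energy stand? 26% into the stretch of the path in which the bonds change, the electronic energy at B3LYP-D3(BJ)/def2-SVP in the gas phase stands at 28.5 kcal/mol above the minimum at the reactant end of the path; C7-C4 is 1.97 Å long (bond order 0.76).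

Where does the transition state lie? The transition state lies at 46% of the stretch of the path in which the bonds change.

How long is C7-C4 there? 46% into the stretch of the path in which the bonds change, the electronic energy at B3LYP-D3(BJ)/def2-SVP in the gas phase stands at 34.7 kcal/mol above the minimum at the reactant end of the path; C7-C4 is 2.15 Å long (bond order 0.53).

How high is the transition state? The calculation finds a barrier of 34.7 kcal/mol in electronic energy above the minimum at the reactant end of the path at B3LYP-D3(BJ)/def2-SVP in the gas phase. Beside it stands a barrier of 39.7 kcal/mol in electronic energy above the minimum at the reactant end of the path at ωB97M-V/def2-TZVP//B3LYP-D3(BJ)/def2-SVP in the gas phase.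

Is the transition state early, central or late? Judged by how far the bond change has come at the transition state, 48% (under 40% early, over 60% late), the transition state is central; the per cent of the stretch says where it lies on the way, which is another measure.

Where on the path does the change in C7-C4 reach its midpoint? C7-C4 is half changed at 47% of the stretch of the path in which the bonds change. The path runs in one stage.

Then turn to C7-C4 on the other side of the transition state: how long is it, and how much of its bond order remains? 97% into the stretch of the path in which the bonds change, the electronic energy at B3LYP-D3(BJ)/def2-SVP in the gas phase stands at 10.7 kcal/mol above the minimum at the reactant end of the path; C7-C4 is 2.57 Å long (bond order 0.10).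

The point at 97% of that stretch is not the path's end: its energy stands 18.1 kcal/mol above the minimum at the product end of the path. The step carries a reaction energy in electronic energy between the minima at the two ends of the path at B3LYP-D3(BJ)/def2-SVP in the gas phase that comes to -7.4 kcal/mol.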